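`CC(C)(c1c(F)c(F)c(F)c(F)c1F)[CH:2]=[O+:3][BH3-:8]`

The carbon C2 of `CC(C)(c1c(F)c(F)c(F)c(F)c1F)[CH:2]=[O+:3][BH3-:8]` carries one hydrogen and, as its neighbour, a saturated carbon with two methyl groups and a pentafluorophenyl ring. That neighbouring carbon bears no hydrogen of its own. The ring stands one carbon away from C2, and all five ring carbons beyond the point of attachment carry fluorine, two of them directly next to that point. C2 is double-bonded to O3, and O3 bears a formal positive charge and a single bond to B8. B8 bears a formal negative charge and holds three hydrogens, one of which is H8. The molecule is an aldehyde bound through its carbonyl oxygen to borane. B8 and C2 are the two neighbours of O3, and H8 moves from the one to the other: the B8-H8 bond breaks, the new H8-C2 bond forms, and C2-O3 drops to a single bond. The product `CC(C)(c1c(F)c(F)c(F)c(F)c1F)[CH2:2][O:3][BH2:8]` carries no formal charges; C2 now bears two hydrogens, the former H8 among them, and B8 bears two hydrogens beside its bond to O3.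

We have computed 31 reactions of this reaction's class ourselves and counted them into a card (the numbers of one class's reactions, counted together); as drawn, each of them is a hydride shift from boron to carbon in the Lewis adduct of a borane and a carbonyl compound; all of them start from the adduct of an aldehyde whose formyl group stands on an aromatic ring, a propanal or 2-methylpropanal with an aromatic ring at position 2, or a ketone with an aromatic ring and a saturated carbon on its carbonyl carbon, and borane or dimethylborane, and have their barrier counted from that adduct, not from the free reactants; in all they have 13 to 18 non-hydrogen atoms. The level is ωB97M-V/def2-TZVP//B3LYP-D3(BJ)/def2-SVP in the gas phase, the energies are electronic, and a barrier counts from the minimum at the reactant end of the path. Half of the card's barriers lie under 13.2 kcal/mol, half over it; the middle eight tenths reach from 10.1 kcal/mol to 13.5 kcal/mol. On its own members, one left out at a time, the card's estimate errs by 1.3 kcal/mol on the mean and stays within two kcal/mol for 71% of them. For this reaction, left out of the count, the card says 13.1 kcal/mol. 14.2 kcal/mol is the barrier from this reaction's own calculation. Among the card's barriers this one lies over the upper end of the span that holds eight of ten. The estimate came out 1.1 kcal/mol too low, a miss about as large as the card's mean error of 1.3 kcal/mol. At the saddle point, H8-C2: between 1.93 Å and 2.16 Å in eight of ten of the card's reactions, 2.07 Å by the card's estimate, 2.04 Å in the calculation; B8-H8: between 1.24 Å and 1.26 Å in eight of ten of the card's reactions, 1.24 Å by the card's estimate, 1.25 Å in the calculation.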